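You have two sides to compare in `CC(C)(C)C[CH:1]=[O+:9][BH-:8](C)C>>CC(C)(C)C[CH2:1][O:9][B:8](C)C`: one bond has to be made, H8-C1, and one has to be broken, B8-H8. As drawn, from left to right, this step is a hydride shift from boron to carbon in the Lewis adduct of a borane and a carbonyl compound.

What stands on the left? One molecule, drawn as an aldehyde whose oxygen, O9, is bonded to the boron of dimethylborane, B8. The chain on the carbonyl carbon, C1, is a methylene group bearing a tert-butyl group. You will see a formal positive charge on O9 and a formal negative charge on B8, and these two cancel, leaving the molecule neutral overall.

What stands on the right? Again one neutral molecule, this time with no formal charges at all: a borinic ester, the dimethylboron ester of a primary alcohol.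

Which atom takes the hydrogen? C1, which carries one hydrogen on the left and two on the right, the former H8 being the new one. C1-O9 drops to a single bond. And what becomes of boron? With B8-H8 gone, B8 holds three bonds where it held four.

How far apart are the two ends of the shift in the drawing? B8 and C1 are both bonded to O9, with that one atom between them.

The level is B3LYP-D3(BJ)/def2-SVP in the gas phase, for geometries and harmonic frequencies too; for both reaction energies the reactant side's energy is taken off the product side's: a difference between the reactant and the product, each at its lowest located minimum; throughout this class one molecule becomes another. This step's reaction energy: -43.1 kcal/mol in electronic energy, -40.9 kcal/mol with zero-point energy; the correction is +2.2 kcal/mol. Zero-point energy is what vibrations hold even at absolute zero; as many molecules leave as entered, and what changes is how stiff the vibrations are. Class aside, over 14,077 computed steps in which one molecule becomes another, none larger than 26 non-hydrogen atoms, 0.0 kcal/mol is the median correction, and from -0.9 kcal/mol to +1.8 kcal/mol lie four in five; where no class is known, nothing is added to the electronic reaction energy; keep a margin of 1.8 kcal/mol. Set apart as this class, 253 counted steps show a median correction of +2.6 kcal/mol, with +2.1 kcal/mol to +2.8 kcal/mol for four in five; this step lies inside that range. To estimate the reaction energy with zero-point energy of a further step of this class, add 2.6 kcal/mol to its electronic reaction energy and allow 0.5 kcal/mol, as far as that range reaches from the median; a margin here is on the correction alone, not on the reaction energy's own accuracy. Worked on this step, the rule by the count of molecules keeps -43.1 kcal/mol; computed: -40.9 kcal/mol; 2.2 kcal/mol apart, outside the count's margin of 1.8 kcal/mol. By the class's median, -43.1 kcal/mol plus 2.6 kcal/mol, the estimate for this step is -40.5 kcal/mol: a gap of 0.4 kcal/mol to the computed -40.9 kcal/mol, inside the class's margin of 0.5 kcal/mol; on this step the class's rule is the closer of the two.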